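A: Take `CC/[N:5]=[C:1](\c1ccco1)[N:3](C)[C:6](C)=O>>CC[N:5](/[C:1](c1ccco1)=[N:3]/C)[C:6](C)=O`: C6-N5 has to form and C6-N3 has to break.

B: What is C6 in the drawn structures?

A: C6 is the carbonyl carbon of the acetyl group. On the left it is bonded to N3, which also carries a methyl group and is joined to C1 by a single bond.

B: And the other nitrogen?

A: N5 carries the ethyl group and is double-bonded to C1 on the left, with no acyl group of its own. C1 also holds the furan ring, attached through the ring carbon next to the oxygen. That five-membered ring has no bond on the list of changes.

B: What does the right side look like?

A: The acetyl group stands on N5, beside the ethyl group, and N3 keeps its methyl group. C1 still holds the furan ring, but N3-C1 rises to a double bond and C1-N5 drops to a single bond.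

B: How are the two nitrogens related?

A: N3 and N5 are both bonded to C1, so the acetyl group passes from one end of a single amidine unit to the other.

B: Which bonds stay untouched?

A: C6 keeps its oxygen and its methyl group on both sides, and the ethyl and methyl groups stay on their nitrogens. Each side has one carbon-nitrogen double bond at C1 and one acetyl group on a nitrogen.

B: How high is the barrier to this acetyl shift?

A: No structure was relaxed in a solvent: each number there rests on single points at the gas-phase geometries and is set against the gas phase; energies are electronic, at B3LYP-D3(BJ)/def2-SVP, the barrier counted from the minimum at the reactant end of the path; 0.5 kcal/mol or less counts as about the same. The calculation finds a barrier of 30.4 kcal/mol in the gas phase for the shift.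

B: In acetonitrile the conductor-like model lowers the barrier by 2.7 kcal/mol and SMD lowers it by 2.3 kcal/mol.

A: In toluene the conductor-like model lowers the barrier by 1.4 kcal/mol and SMD lowers it by 1.2 kcal/mol.

B: Of the two solvents in the conductor-like model, acetonitrile gives the lower barrier, by 1.3 kcal/mol.

A: Charges are IAO charges. The labelled atoms as drawn are the amidine carbon C1, the two nitrogens N3 and N5 and the acetyl carbonyl carbon C6; C6-N5 forms, C6-N3 breaks, N3-C1 rises to a double bond and C1-N5 drops to a single bond.

B: At the transition state the labelled atoms bear about as much charge, signs aside, as at the reactant end of the path. In every 100 steps computed alike whose labelled atoms bear about as much charge, signs aside, at the transition state, acetonitrile in the conductor-like model lowers the barrier in 51, raises it in 16 and leaves it about the same in 33: this step belongs to the 51 with the lower barrier; in SMD acetonitrile lowers this step's barrier.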